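`COC(=O)[c:2]1[n:4][n:3][cH:8][n:11][n:6]1.c1csc([C:1]#[CH:10])c1`

The bonds to look for are C2-C1 and C8-C10, in this drawing: `COC(=O)[c:2]1[n:4][n:3][cH:8][n:11][n:6]1.c1csc([C:1]#[CH:10])c1>>COC(=O)[C@:2]12[N:4]=[N:3][C@H:8]([N:11]=[N:6]1)[CH:10]=[C:1]2c1cccs1`. The step drawn here, read from left to right, is a Diels-Alder reaction of an azine with an alkyne.

The azine is a six-membered ring of four nitrogens and two carbons, with a methyl ester on one of the carbons and a hydrogen on the other. Its partner is a thiophene with a terminal alkyne on the ring carbon next to sulfur. The product is a single molecule, a cage with two bridgehead carbons linked by three bridges of two atoms each.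

In the labels, C2 bears the ester group and C8 the hydrogen. These two atoms stand across the azine ring from each other, with N4 and N3 on one side and N6 and N11 on the other. C1 is the alkyne carbon that bears the thiophene, and C10 is the alkyne carbon that bears hydrogen. C2-C1 is a new bond, joining the carbon with the ester group to the carbon with the thiophene. C8-C10 is a new bond, joining the two carbons that bear hydrogen.

As drawn, no bond breaks outright; the remaining changes are changes of bond order. C2-N4, C2-N6, N3-C8 and N11-C8 each drop to a single bond. N4-N3 and N6-N11 each rise to a double bond, and C1-C10 drops from a triple to a double bond. In the cage, these last three are the bridges, and C2 and C8 are the bridgeheads.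

The two levels differ in how the energy is computed, not in the structures: the geometries are those of B3LYP-D3(BJ)/def2-SVP; the energies are electronic, in the gas phase; each reaction energy is taken between the separate, relaxed molecules of the two sides. This step's reaction energy reads -31.0 kcal/mol at B3LYP/def2-SVP and -42.2 kcal/mol at B3LYP-D3(BJ)/def2-SVP, a shift of -11.2 kcal/mol. Within the class, over 182 counted steps, shifts run from -11.0 kcal/mol to -6.9 kcal/mol in eight cases of ten, with a median of -8.8 kcal/mol; among those counted, this step lies under that span. For a further step in this class, the estimate of the reaction energy at B3LYP-D3(BJ)/def2-SVP is the value at B3LYP/def2-SVP less 8.8 kcal/mol, allowing 2.2 kcal/mol (how far that span reaches from its median); the margin is on the shift between the two levels alone, not on how accurate either level is. This step by the rule: -31.0 kcal/mol less 8.8 kcal/mol comes to -39.8 kcal/mol; the calculation at B3LYP-D3(BJ)/def2-SVP has -42.2 kcal/mol, 2.4 kcal/mol away, outside the margin; if the 8.8 kcal/mol is left out, the gap comes to 11.2 kcal/mol.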